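For the step drawn below, how large is the barrier, and what does the transition state look like?

Let us begin with the drawing, because everything else grows from it. The step as drawn is `C[C@]1(O)CC[C@@H]2[C@H]1C=C(C(C)C)CC[C@@]2(CO)[OH:6].[C:3]([n+:5]1ccc(N2CCCC2)cc1)(C(C)C)=O.[C:9](C(C)C)([O-:8])=O>>CC(C1CC[C@@](CO)([O:6][C:3](C(C)C)=O)[C@@H]2CC[C@@]([C@@H]2C=1)(O)C)C.CC([C:9](=O)[OH:8])C.N1(CCCC1)c1cc[n:5]cc1`. Take the left side slowly. The substrate has a tertiary carbon that bears the hydroxyl oxygen O6, with H6 on it, and a hydroxymethyl arm. In the isobutyryl pyrrolidinopyridinium, the carbonyl carbon C3 is bonded to the ring nitrogen N5, which bears the positive charge, and the pyridine ring carries a pyrrolidine group. The isobutyrate bears its negative charge on O8. On the right stand three neutral molecules: the ester on O6, the acid with the former H6 on O8, and the pyridine. Compare the two sides and you can see that O6-C3 forms and H6-O8 forms, while C3-N5 breaks and O6-H6 breaks. The step is an acyl transfer from an acyl pyridinium ion to an alcohol, with a carboxylate taking the proton.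

Before any calculation, somebody made a blind forecast. The forecaster had the structures, the changing bonds, the method and the questions, but no number. The forecaster reasoned that the attraction between the ions in the gas phase would hold the reactants down and push the barrier up. It thought the pyrrolidine group would make C3 less electrophilic and N5 a poorer leaving group. The forecaster argued that the tertiary carbon and the isopropyl group beside C3 would make the approach to a tetrahedral carbon costly. The forecaster reasoned that the base should make O6 alkoxide-like, and that the neutralisation of charge should give a driving force. The forecaster concluded with one value for the barrier. The forecaster pictured a near-tetrahedral C3 in the transition structure, with O6-C3 long because of those same groups. It reasoned that the carboxylate in the gas phase would be a strong base, so H6 should be stretched from O6 and shared with O8.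

Coordinates and energies were computed with OrbMol v2 (a neural network potential). The potential approximates ωB97M-V with def2-TZVPD. Each electronic energy carries a correction from a small network taught on like steps at the potential's target DFT level. The zero is the path's first minimum, with gas-phase electronic energy; at the reactant end the molecules lie together as one complex.

Your first question was the height, and the calculation arrives at a barrier of 10.9 kcal/mol. The blind forecast of 14.0 kcal/mol for the barrier was 3.1 kcal/mol too high. For the whole step it has an energy of reaction of -11.1 kcal/mol, between the two end minima, the products staying together as one complex. Only one starting conformer and arrangement of the partners was followed.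

Your second question was the look of the transition state, so let us go through the bonds one at a time. The bond between the alcohol oxygen and the acyl carbon appears as O6-C3 at 1.35 Å in the path's last minimum and as O6-C3 at 1.80 Å in the transition structure. The forecast of 1.70 Å for O6-C3 proved 0.10 Å too short. The bond to the pyridine nitrogen appears as C3-N5 at 1.48 Å in the path's first minimum and as C3-N5 at 1.54 Å at the transition state. Bond orders are of Wiberg's kind, taken from GFN2-xTB. In those terms the saddle point shows O6-C3 with a bond order of 0.45 at the saddle and C3-N5 with a bond order of 0.80.

Now look at the proton. The carboxylate oxygen appears in H6-O8 at 1.25 Å at the saddle and H6-O8 at 0.98 Å in the path's last minimum. Its bonds in the saddle point come with H6-O8 with a bond order of 0.38 at the saddle and C9-O8 with a bond order of 1.35, and the alcohol side has O6-H6 with a bond order of 0.44. The alcohol's own bond to the proton appears as O6-H6 at 1.00 Å at the reactant end of the path and as O6-H6 at 1.17 Å at the transition state. The guess of 1.20 Å for O6-H6 was 0.03 Å too long. Zero-point energy is missing from the electronic energies, and a hydrogen moves in this step. A hydrogen bond that is not drawn joins a hydroxyl hydrogen that stays on its atom to a carbonyl oxygen at the saddle point and at the end. Not drawn is a hydrogen bond at the start, from a hydroxyl hydrogen of the substrate that stays on its atom to O6. At the end of this path the pyridine has left the carbon; a shallow tetrahedral adduct on the way is not ruled out at the reference level.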